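`c1ccc(OC[C@:5]2([Cl:8])[N:3]=[N:2]2)cc1`

Two groups sit on the reacting carbon C5 of the diazirine `[Cl:8][C:5]1(COc2ccccc2)[N:3]=[N:2]1`: a chlorine atom, Cl8, and a phenoxymethyl group, attached through its methylene carbon, which carries two hydrogens. Neither nitrogen bears a substituent. The remaining two bonds of C5 go to N3 and N2, and these three atoms form a three-membered ring in which N3 and N2 are joined by a double bond. The reaction as drawn is `c1ccc(OC[C@:5]2([Cl:8])[N:3]=[N:2]2)cc1>>c1ccc(OC[C:5][Cl:8])cc1.[N:3]#[N:2]`. The step drawn here, read from left to right, is a loss of dinitrogen from a diazirine to a carbene.

One molecule stands on the left of the arrow and two on the right, and no atom carries a formal charge in any of the three drawn structures. Two bonds break, C5-N3 and C5-N2, and the three-membered ring is lost. N3-N2 stays between the same two atoms: drawn as a double bond in the ring, it is drawn as a triple bond in the product `N#N`, dinitrogen, which holds no other atom. In the other product, `[Cl:8][C:5]COc1ccccc1`, C5 bears Cl8 and the methylene carbon and nothing else; as drawn it has neither a hydrogen nor a third substituent, and it is the carbene centre. The Cl8-C5 bond is drawn as a single bond on both sides of the arrow. The ether oxygen links the methylene carbon to a phenyl ring of six carbons, and this chain is drawn the same way in the reactant and in the carbene.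

Gas phase, electronic energies, barriers from the reactant at its lowest located minimum; the geometries come from B3LYP-D3(BJ)/def2-SVP. At B3LYP-D3(BJ)/def2-SVP this step's barrier is 33.5 kcal/mol, at B3LYP-D3(BJ)/def2-TZVP 28.5 kcal/mol: a move by -5.0 kcal/mol. Over 56 steps of the class, computed alike, that change has a median of -4.4 kcal/mol; its middle eight tenths run from -5.3 kcal/mol to -3.3 kcal/mol: this step lies inside that span. The barrier at B3LYP-D3(BJ)/def2-SVP with the class's median added came within 1.1 kcal/mol of the barrier at B3LYP-D3(BJ)/def2-TZVP in eight of ten or more of these steps: allow for as much on a next step of the class. For this step the sum is 29.1 kcal/mol and the barrier at B3LYP-D3(BJ)/def2-TZVP 28.5 kcal/mol: 0.6 kcal/mol apart, within the allowance; without the median added the miss is 5.0 kcal/mol; this step is one of the 56 steps counted.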